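`C[C:2](C)([C:1]#[N:5])[CH2:4][CH3:7]`

A: Start with the bonds. N5-H7 forms. C7-H7 breaks, and C4-C2 breaks as well. In the drawn structures C7-C4 rises to a double bond, C2-C1 rises to a double bond, and C1-N5 drops to a double bond.

B: Write the whole step out for me.

A: `C[C:2](C)([C:1]#[N:5])[CH2:4][CH3:7]>>[CH2:7]=[CH2:4].C[C:2](C)=[C:1]=[NH:5]`. The reactant `[CH3:7][CH2:4][C:2](C)(C)[C:1]#[N:5]` carries a cyano group and an ethyl group on C2, beside two methyl groups. H7 sits on C7, the outer carbon of the ethyl group. It passes to N5, and the ethyl group leaves as `C=C`. What remains is `CC(C)=C=N`.

B: Then the atoms involved are N5, C1, C2, C4, C7 and H7. What shape do they take at the saddle point?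

A: There the reacting atoms form a ring of six atoms.

B: Where was that saddle point located?

A: It was optimised at B3LYP-D3(BJ)/def2-SVP in the gas phase, and so were the minima on both sides of it. Every other level is a single point on those geometries.

B: So what is open is this. How high is the barrier, and by how much does the number differ once another level is put on the same set of geometries?

A: A convention comes before any energy: barriers are counted from the minimum at the reactant end of the path; unless something else is named they are given in electronic energy, in the gas phase, at B3LYP-D3(BJ)/def2-SVP.

B: Good. Give me the shifts, one level after the other.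

A: Two further levels are at hand, and they share a basis set. For one of them, going from B3LYP-D3(BJ)/def2-SVP to M06-2X/def2-TZVP//B3LYP-D3(BJ)/def2-SVP, in electronic energy in the gas phase, raises the barrier, counted from the minimum at the reactant end of the path, by 7.3 kcal/mol.

B: And the other one?

A: Here going from B3LYP-D3(BJ)/def2-SVP to ωB97M-V/def2-TZVP//B3LYP-D3(BJ)/def2-SVP, in electronic energy in the gas phase, raises the barrier, counted from the minimum at the reactant end of the path, by 8.9 kcal/mol.

B: Now the barriers themselves, in the same order of levels.

A: As computed, with the saddle point and the minima on both sides kept as optimised at B3LYP-D3(BJ)/def2-SVP, the barrier in electronic energy above the minimum at the reactant end of the path in the gas phase comes to 62.7 kcal/mol at B3LYP-D3(BJ)/def2-SVP, 69.9 kcal/mol at M06-2X/def2-TZVP and 71.5 kcal/mol at ωB97M-V/def2-TZVP.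

B: What about the reaction energies between the two end minima, beginning with the level of the geometry?

A: The calculation finds a reaction energy of 46.8 kcal/mol in electronic energy between the minima at the two ends of the path at B3LYP-D3(BJ)/def2-SVP in the gas phase.

B: And the single points?

A: Next stands a reaction energy of 49.8 kcal/mol in electronic energy between the minima at the two ends of the path at M06-2X/def2-TZVP//B3LYP-D3(BJ)/def2-SVP in the gas phase.

B: The remaining level?

A: It yields a reaction energy of 50.6 kcal/mol in electronic energy between the minima at the two ends of the path at ωB97M-V/def2-TZVP//B3LYP-D3(BJ)/def2-SVP in the gas phase.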